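`C=CC[N+:2](=[CH2:7])[O-:8].C/[CH:4]=[CH:9]/C=O`

The bonds change in a ring of five atoms: C7, N2 and O8 from `C=CC[N+:2](=[CH2:7])[O-:8]`, and C4 and C9 from `C/[CH:4]=[CH:9]/C=O`. In the first molecule N2 carries a formal positive charge and is drawn with a double bond to the methylene carbon C7, while O8 carries the formal negative charge. In the second, C4 bears a methyl group and C9 bears the aldehyde group, with a double bond drawn between the two.

What must happen for the ring to close? C7-C4 forms and O8-C9 forms. C7-N2 drops to a single bond, and C4-C9 drops to a single bond as well. The product `C=CC[N:2]1[CH2:7][C@@H:4](C)[C@H:9](C=O)[O:8]1` is a five-membered ring in which the formal charges are gone, and the allyl group on N2 is left as it was. The transition state located for this step is the endo one, with the aldehyde's carbonyl group s-cis to the reacting C4-C9 double bond.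

How high does this saddle point lie? A height needs a convention. What follows is electronic energy at ωB97M-V/def2-TZVP on geometries from B3LYP-D3(BJ)/def2-SVP in the gas phase wherever nothing else is named, with each barrier counted from the separated molecules. On these terms the approach of the two molecules meets a barrier of 9.5 kcal/mol in electronic energy above the separated molecules at ωB97M-V/def2-TZVP//B3LYP-D3(BJ)/def2-SVP in the gas phase.

What does the same saddle point cost when the energy alone is taken from another level? The geometry's own level yields a barrier of 2.1 kcal/mol in electronic energy above the separated molecules at B3LYP-D3(BJ)/def2-SVP in the gas phase.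

How does each of the other levels stand against that reference? Starting with the same functional, set against B3LYP-D3(BJ)/def2-SVP, B3LYP-D3(BJ)/def2-TZVP//B3LYP-D3(BJ)/def2-SVP raises the barrier, counted from the separated molecules, by 6.6 kcal/mol, both in electronic energy in the gas phase. Changing the functional next, set against B3LYP-D3(BJ)/def2-SVP, M06-2X/def2-TZVP//B3LYP-D3(BJ)/def2-SVP raises the barrier, counted from the separated molecules, by 8.2 kcal/mol, both in electronic energy in the gas phase. For the remaining one, set against B3LYP-D3(BJ)/def2-SVP, ωB97X-D/6-311+G(d,p)//B3LYP-D3(BJ)/def2-SVP raises the barrier, counted from the separated molecules, by 6.3 kcal/mol, both in electronic energy in the gas phase.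

Which numbers, then, does one saddle point carry side by side? In the calculation, keeping the structures of the saddle point and of the minima on both sides as B3LYP-D3(BJ)/def2-SVP gave them, the barrier in electronic energy above the separated molecules in the gas phase is 2.1 kcal/mol at B3LYP-D3(BJ)/def2-SVP, 8.8 kcal/mol at B3LYP-D3(BJ)/def2-TZVP, 10.4 kcal/mol at M06-2X/def2-TZVP, 8.4 kcal/mol at ωB97X-D/6-311+G(d,p) and 9.5 kcal/mol at ωB97M-V/def2-TZVP.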